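On seeing `CC(=O)[C:6]1(C)[N:3]=[CH:7][C:9]1(C)N>>CC(=O)/[C:6](C)=[N:3]\[CH:7]=[C:9](\C)N` the forecaster thought of an electrocyclic ring opening. Follow the drawing with it, atom by atom. What do you find on the left? You find a four-membered ring of C6, N3, C7 and C9, with a double bond between N3 and C7. C6 carries an acetyl group and a methyl group, C9 carries an amino group and a methyl group, and C7 carries a single hydrogen. On the right stands an open chain, and you can read the changes off it. C6-C9 breaks. C7-N3 drops to a single bond. C9-C7 rises to a double bond, and C6-N3 rises to a double bond.

What should that cost? The forecaster reasoned that the amino group on C9 would feed its lone pair into the developing pi system. It reasoned that this lone pair should stabilise the partly broken bond. The acetyl group on C6 was thought to polarise the breaking bond in a push-pull sense. The forecaster concluded that both effects would ease the step. It expected a barrier below that of an unsubstituted four-membered carbocycle.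

And the breaking bond? The forecaster expected it to be stretched well beyond a single bond at the transition state. It expected the bond to stay short of being severed.

What would the transition state look like as a whole? The forecaster pictured the two ring carbons twisting in the same sense as the bond lengthens. It judged that the twisting and the reorganisation of the pi system would be only partly developed at that stretch. The forecaster concluded that the transition state would be central.

Now you leave the drawing and turn to the calculation. Is there a saddle point between the ring and the open chain? Yes, the optimised structure has a single imaginary frequency of 303i cm-1.

How high is the climb up to it? You need the ground rules for the energies at this point: the level is ωB97M-V/def2-TZVP//B3LYP-D3(BJ)/def2-SVP in the gas phase and the energies are given in electronic energy, unless something else is named; a barrier is counted from the minimum at the reactant end of the path. With the saddle point and the minima on both sides kept as optimised at B3LYP-D3(BJ)/def2-SVP, the barrier in electronic energy above the minimum at the reactant end of the path in the gas phase comes to 21.9 kcal/mol at B3LYP-D3(BJ)/def2-SVP, 28.1 kcal/mol at M06-2X/def2-TZVP and 29.9 kcal/mol at ωB97M-V/def2-TZVP. The blind forecast of 23.0 kcal/mol for the barrier in electronic energy above the minimum at the reactant end of the path at ωB97M-V/def2-TZVP//B3LYP-D3(BJ)/def2-SVP in the gas phase lies 6.9 kcal/mol under the calculated value.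

And what about the two ends of the path? Here the calculation reports a -5.9 kcal/mol reaction energy in electronic energy between the minima at the two ends of the path at ωB97M-V/def2-TZVP//B3LYP-D3(BJ)/def2-SVP in the gas phase.

Go back to the ring bond itself, and look at it at both points of the path. The ring has a C6-C9 distance of 1.62 Å at the reactant end of the path, and the saddle point has a C6-C9 distance of 2.22 Å at the transition state. The forecast of 2.10 Å for C6-C9 is 0.12 Å shorter than the calculated value and counts as a hit.

That leaves the look of the transition state, so take the four bonds one by one. The charges are IAO charges and the bond orders are of Wiberg's kind, in the IAO basis, at B3LYP-D3(BJ)/def2-SVP. The ring bond appears as C6-C9 with a bond order of 0.39 at the transition state. Beside it you find C9-C7 with a bond order of 1.10, C7-N3 with a bond order of 1.74 and C6-N3 with a bond order of 1.16. Put the ring bond on a scale from the ring to the open chain: C6-C9 stands at 59% of its change in bond order. Is there any intermediate on the way? Along the path the bonds change in one stage. The blind forecast that the transition state would be central holds: the saddle point is central.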